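Let us begin with what the forecaster could see, and what not. It saw the two reactants, `C[C:6](=O)[OH:9]` and `N[CH:8]=O`, and the two products, `C[C:6](=O)[C:8](N)=O` and `[OH2:9]`. It was given the four bonds that change. It saw no energy, no length and no bond order from any calculation.

We draw the same thing on the board. In the reactants, C6 carries a methyl group, a carbonyl oxygen and the hydroxyl oxygen O9. C8 carries the amino group, its own carbonyl oxygen and H8. Between reactants and products C6-C8 forms and O9-H8 forms, while C8-H8 breaks and C6-O9 breaks. The reacting atoms C6, O9, H8 and C8 make a ring of four atoms at the transition state.

Now the reasoning from the structures alone. The forecaster reasoned that nothing else is at hand to hand the hydrogen over, so that the small ring would be costly. It thought the formyl hydrogen should be reluctant to leave its carbon. The forecaster argued that C8 would have to become a carbamoyl-like attacking centre while C6 gives up its hydroxyl group. It expected exchanges of this four-centre kind to be very demanding in energy. The forecaster thought the nitrogen lone pair could steady the developing centre at C8, and it thought C6 could take on acylium-like character. It also assumed that attraction between the partners would help somewhat. From all this it guessed its barrier.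

For the geometry, the forecaster pictured O9 pulling H8 away from C8, and it expected the hydrogen to sit roughly between the two atoms. That would leave C8-H8 clearly stretched. The forecaster reasoned that the two carbons would stay close to planar and would have to approach inside a tight ring. It therefore expected C6-C8 to be only partly made and long compared with the product. The forecaster judged the hydrogen transfer and the leaving group to be advanced and the carbon-carbon bond to be partial, and it concluded that the transition state should be central overall.

The RGD1 data set reports no path followed from this saddle point at a DFT level; it assigned the saddle point to this reaction with a trained classifier. The saddle point and the energies are the set's: electronic energies at B3LYP-D3/TZVP in the gas phase, each side as the set optimised it, each molecule on its own. Ours, at B3LYP-D3(BJ)/def2-SVP on the set's geometries, are the bond orders (Wiberg, IAO basis) and the IAO charges.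

We go round the ring at the saddle point, beginning with the new carbon-carbon contact. The optimised structure has C6-C8 at 2.19 Å at the transition state. The forecast of 2.05 Å for C6-C8 was 0.14 Å too short, which counts as a hit. Next to it is the bond from C8 to the hydrogen, and we find C8-H8 at 1.46 Å. On that length, the forecast of 1.35 Å for C8-H8 was 0.11 Å too short, which counts as a hit. The other two sides of the ring show O9-H8 at 1.20 Å and C6-O9 at 1.79 Å.

How far has each bond come in bond order? For the two that form, C6-C8 has made 29% of its change in bond order, and O9-H8 has made 47% of its change in bond order. For the two that break, C8-H8 has made 61% of its change in bond order, and C6-O9 has made 56% of its change in bond order. C8-H8 is further along than C6-C8 at the transition state, and at the transition state, C6-C8 is less advanced than C6-O9. Over the whole ring, the four forming and breaking bonds have made 48% of their change in bond order on average at the transition state. As for the look of the saddle point, the blind forecast that the transition state would be central holds: this is a central transition state.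

Now the energies. The two sides are separated by a 3.0 kcal/mol reaction energy. For the way back the calculation finds a 60.2 kcal/mol reverse barrier above the separate products. In the forward direction we have a 63.2 kcal/mol barrier above the separate reactants. The blind forecast of 85.0 kcal/mol for the barrier was 21.8 kcal/mol too high. A second calculation, at the more reliable ωB97M-V/def2-TZVP//B3LYP-D3(BJ)/def2-SVP and with each molecule at its lowest located minimum, gives this step a forward barrier of 73.2 kcal/mol. That calculation also gives this step a reaction energy of +8.7 kcal/mol.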